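Question: for the addition of `O=[NH+][O-]` to `C=C(C)C`, describe how the bonds change along the reaction path, locate the transition state and give the barrier.

At the reactant end there are two separate molecules. The alkene, with labels `C[C:3](C)=[CH2:9]`, has a double bond between C3, which carries two methyl groups, and the methylene carbon C9. Its partner, `[O:6]=[NH+:7][O-:5]`, is a chain of three atoms: N7 in the middle, bearing a hydrogen and a formal positive charge, O6 drawn with a double bond to it, and O5 drawn with a single bond and a formal negative charge. The product `C[C:3]1(C)[O:5][NH:7][O:6][CH2:9]1` is a ring of five atoms, running C3, O5, N7, O6, C9.

Reading the two ends against each other gives the list of changes. C9-O6 forms and C3-O5 forms, so each oxygen takes one carbon of the alkene. C3-C9 drops to a single bond. N7-O6 drops to a single bond as well. The reacting atoms of the transition state are the five atoms of the later ring.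

Three questions are open. Where on the path does the transition state lie? How do the two new carbon-oxygen bonds stand relative to each other there? How high is the barrier?

Two conventions are needed for the walk along the path. On the energies, barriers are counted from the complex of the two partners; unless something else is named they are given in electronic energy, in the gas phase, at B3LYP-D3(BJ)/def2-SVP. On the bonds, by bond order is meant the Wiberg bond order in the IAO basis, by charge the IAO charge.

As to the shape of the whole, the path has a single stage. The things to look at on the way up are the two distances between oxygen and carbon and the bond orders that belong to them. The calculation gives that at 26% of the stretch of the path in which the bonds change the electronic energy at B3LYP-D3(BJ)/def2-SVP in the gas phase is 23.0 kcal/mol above the complex of the two partners, with C9-O6 at 2.23 Å (bond order 0.16), C3-O5 at 2.26 Å (0.13).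

Next comes the top of the path, and with it the question of its position. According to the calculation, the transition state lies at 55% of the stretch of the path in which the bonds change, and judged by how far the bond changes have come, the transition state is central. For the two new bonds the calculation finds that C9-O6 and C3-O5 are about equally far along at the transition state. Each bond also has its own midpoint: C9-O6 is half changed at 55% of the stretch of the path in which the bonds change, and C3-O5 is half changed at 58% of that stretch.

How high is this top? For the path itself the calculation gives a barrier of 32.2 kcal/mol in electronic energy above the complex of the two partners at B3LYP-D3(BJ)/def2-SVP in the gas phase. On the same geometries the calculation also gives a barrier of 35.7 kcal/mol in electronic energy above the complex of the two partners at ωB97M-V/def2-TZVP//B3LYP-D3(BJ)/def2-SVP in the gas phase.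

What remains is the product side, where the same two contacts are to be read again, now within the closing ring. The calculation gives that at 76% of the stretch of the path in which the bonds change the electronic energy at B3LYP-D3(BJ)/def2-SVP in the gas phase is 24.8 kcal/mol above the complex of the two partners, with C9-O6 at 1.72 Å (bond order 0.76), C3-O5 at 1.80 Å (0.66).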